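The reactant `CC(C)O/[CH:4]=[CH:3]/[CH2:8][O:9][CH:2]=[CH2:7]` carries an isopropoxy group on C4, and a trans double bond joins C4 to C3. C3 is bonded to the methylene carbon C8, C8 to the ether oxygen O9, and O9 to C2, the inner carbon of a vinyl group that ends in the methylene carbon C7. No other substituent stands on this chain. Counting from C4 through C3, C8, O9 and C2 to C7 gives six atoms, and a bond between C7 and C4 closes that array. The Claisen rearrangement `CC(C)O/[CH:4]=[CH:3]/[CH2:8][O:9][CH:2]=[CH2:7]>>CC(C)O[C@H:4]([CH2:7][CH:2]=[O:9])[CH:3]=[CH2:8]` does just that: C7-C4 forms and O9-C8 breaks. C2-O9 rises to a double bond, the carbonyl of the aldehyde, and C8-C3 rises to a double bond, the new vinyl group, while C7-C2 and C3-C4 each drop to a single bond. In the product `[CH2:8]=[CH:3][C@@H:4]([CH2:7][CH:2]=[O:9])OC(C)C`, C4 bears the isopropoxy group, the vinyl group and a two-carbon aldehyde chain. The fork lies in shape alone: both paths make and break the same bonds, and the ring of six reacting atoms at the transition state is a chair on one path and a boat on the other.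

The forecaster reasoned that the isopropoxy group on C4 would be the substituent that counted. The forecaster reasoned that the trans double bond would place that group pseudo-equatorially in the chair, away from the forming bond. In the boat the same group should be forced into a flagpole-like position or into eclipsing contact with the vinyl ether part. The boat should also suffer from eclipsing of the two allylic fragments and from a close approach of the hydrogens on C2 and C3. The forecaster thought that the alkoxy group would speed both paths roughly equally and that it would leave the preference for the chair in place. The forecaster expected that the chair path would have the lower barrier. The forecaster judged that the penalty for the boat should be on the larger side of the range for an open-chain case with one terminal substituent.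

What follows is electronic energy at ωB97M-V/def2-TZVP on geometries from B3LYP-D3(BJ)/def2-SVP in the gas phase wherever nothing else is named, with each barrier counted from the reactant at its lowest located minimum. On the order of the two paths, the blind forecast that the chair path would have the lower barrier holds: the barrier in electronic energy above the reactant at its lowest located minimum at ωB97M-V/def2-TZVP//B3LYP-D3(BJ)/def2-SVP in the gas phase on the boat path, 36.2 kcal/mol, is higher than that on the chair path, 33.2 kcal/mol. The blind forecast of 5.0 kcal/mol for the gap by which the chair path would lie below the other, both barriers taken in electronic energy above the reactant at its lowest located minimum at ωB97M-V/def2-TZVP//B3LYP-D3(BJ)/def2-SVP in the gas phase, came out 2.0 kcal/mol too large, which counts as a hit.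

In the calculation, the barrier in electronic energy above the reactant at its lowest located minimum at ωB97M-V/def2-TZVP//B3LYP-D3(BJ)/def2-SVP in the gas phase of the boat path lies 3.0 kcal/mol above that of the chair path, and the chair path is favoured over the boat path, of the paths computed. A second pair of barriers stands beside these: the barrier in electronic energy above the reactant at its lowest located minimum at B3LYP-D3(BJ)/def2-SVP in the gas phase on the boat path, 29.6 kcal/mol, is higher than that on the chair path, 27.4 kcal/mol. The two sides of the reaction are common to both paths, and the reaction energy in electronic energy between the separate, relaxed molecules of the two sides at ωB97M-V/def2-TZVP//B3LYP-D3(BJ)/def2-SVP in the gas phase on the chair path, -13.4 kcal/mol, and that on the boat path, -13.4 kcal/mol, are about the same.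

Bond orders are Wiberg bond orders in the IAO basis, at B3LYP-D3(BJ)/def2-SVP. The chair saddle point has 2.39 Å for C7-C4 and 2.05 Å for O9-C8 at the chair transition state. Here on average the two forming and breaking bonds stand at 47% of their change in bond order, and O9-C8 is further along than C7-C4 at the chair transition state. The optimised structure carries a synchronicity of 0.63 at the chair transition state. The boat saddle point has 2.46 Å for C7-C4 and 2.11 Å for O9-C8 at the boat transition state. Here on average the two forming and breaking bonds stand at 48% of their change in bond order, and O9-C8 is further along than C7-C4 at the boat transition state. This structure carries a synchronicity of 0.57 at the boat transition state.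

Set side by side, the mean share of their change in bond order that the two forming and breaking bonds have made at the chair transition state, 47%, and that at the boat transition state, 48%, are about the same. As to position on the path, the transition state is central in both paths. For the balance between the two bonds, the synchronicity at the chair transition state, 0.63, is larger than that at the boat transition state, 0.57. Across the two saddle points, O9-C8 at the chair transition state, 2.05 Å, is shorter than that bond at the boat transition state, 2.11 Å, and C7-C4 at the boat transition state, 2.46 Å, is longer than that bond at the chair transition state, 2.39 Å. Does the distance of the forming bond at the transition state go along with the barrier here?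

In this pair the lower barrier in electronic energy above the reactant at its lowest located minimum at ωB97M-V/def2-TZVP//B3LYP-D3(BJ)/def2-SVP in the gas phase goes with the shorter C7-C4 distance at the transition state.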